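In `[CH2:6]=[S+:3][O-:7].C[C:2](C)=[CH:4]c1ccncc1>>C[C:2]1(C)[CH2:6][S:3][O:7][C@@H:4]1c1ccncc1` C6-C2 forms and O7-C4 forms, while C6-S3 drops to a single bond and C2-C4 drops to a single bond. S3-O7 is drawn single on both sides; what differs there is the formal charge, positive on S3 and negative on O7 in the reactant and absent from the product. No atom is lost: every atom of the two reactants stands in the one product.

What does each partner bring? The partner `[CH2:6]=[S+:3][O-:7]` brings a chain of three atoms, with a methylene end at C6, sulfur at S3 in the middle and an oxygen end at O7. The partner `C[C:2](C)=[CH:4]c1ccncc1` brings the double bond between C2 and C4, with two methyl groups on C2, and on C4 one hydrogen and a pyridine ring joined at the carbon opposite the ring nitrogen.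

Where do the ends of the chain land? C6 joins C2, and O7 joins C4. Read around the product `C[C:2]1(C)[CH2:6][S:3][O:7][C@@H:4]1c1ccncc1`, the ring runs C2, C6, S3, O7, C4 and back to C2: five atoms, with sulfur and oxygen adjacent. C2 then carries four carbon neighbours and no hydrogen. C4 carries one hydrogen, O7, C2 and the pyridine ring, and the product is drawn with one configuration at this centre. The pyridine ring keeps every bond it has as drawn.

What shape does the step take at its saddle point? C6-C2 and O7-C4 form in the same step, and the reacting atoms C2, C6, S3, O7 and C4 form a ring of five atoms there. The transition state is exo.

How high is the barrier to this step?

Energies are electronic, at B3LYP-D3(BJ)/def2-SVP; the barrier is counted from the complex of the two partners; each number in a solvent rests on single points at the gas-phase geometries and is set against the gas phase; 0.5 kcal/mol or less counts as about the same. The calculation gives this step a barrier of 19.1 kcal/mol in the gas phase. Acetonitrile lowers the barrier by 0.8 kcal/mol in the conductor-like model and lowers it by 1.8 kcal/mol in SMD. Toluene lowers the barrier by 0.4 kcal/mol in the conductor-like model and lowers it by 0.8 kcal/mol in SMD: the first counts as about the same as in the gas phase. Between the two solvents in the conductor-like model the barrier differs by 0.4 kcal/mol, which counts as about the same.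

The charges are IAO charges. The labelled atoms are the methylene carbon C6, the sulfur S3 and the oxygen O7 of the chain, and the alkene carbons C2 and C4; at them C6-C2 and O7-C4 form, while C6-S3 and C2-C4 drop to a single bond. At the transition state the labelled atoms bear 0.50 e less charge, signs aside, than at the reactant end of the path. Take 100 steps computed alike whose labelled atoms bear over 0.10 e less charge, signs aside, at the transition state: acetonitrile in the conductor-like model lowers the barrier in 31 of them, leaves it about the same in 35 and raises it in 34; this step is among the 31 with the lower barrier; in SMD acetonitrile lowers this step's barrier. B3LYP-D3(BJ)/def2-SVP puts this step's gas-phase barrier too low: on the same geometries ωB97M-V/def2-TZVP gives 27.7 kcal/mol.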